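Student: How would I size up this formyl shift with ring closure without a computer, and what does the calculation say?

The problem as it is set is the step `[H]/N=[C:6](\C/[C:4](N)=[N:5]/[H])[CH:7]=O>>[H]/N=[C:6]1\C[C:4]1(N)[NH:5][CH:7]=O`. How high is the barrier, and which of the two new bonds, C7-N5 or C4-C6, is further along at the transition state? On the convention: energies are given in electronic energy at B3LYP-D3/TZVP in the gas phase, unless something else is named, and a barrier is counted from the reactant as the data set optimised it on its own. The energies are the RGD1 data set's own, at B3LYP-D3/TZVP; the set assigned the saddle point to this reaction with a trained classifier and reports no path followed from it at a DFT level; bond orders and charges are ours, at B3LYP-D3(BJ)/def2-SVP on the data set's geometries.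

Begin with the drawn structures. The reactant is an open chain. C6 is an imine carbon that carries the formyl carbon C7, and a methylene group joins C6 to C4. C4 bears an amino group and is doubly bonded to N5, which carries one hydrogen. In the product a three-membered ring holds C6, the methylene carbon and C4, and the formyl group sits on N5. Reading the two pictures side by side gives the list of changes. C7-N5 forms. C6-C7 breaks. C4-C6 forms and closes the small ring. C4-N5 drops to a single bond. The four reacting atoms C4, N5, C7 and C6 make a ring of four at the saddle point.

What kind of saddle point would one expect from this? The forecaster reasoned that N5 is made a good nucleophile by the amino group on C4, so it expected the attack of N5 on C7 to be the most developed change. It pictured C7 as tetrahedral at the saddle point, and it guessed that the new bond to nitrogen would still be stretched there. The forecaster reasoned that the imine on C6 should steady the negative character left as the formyl group departs, and it expected the bond from C6 to the formyl carbon to be clearly elongated but still present. For the energy, the forecaster argued that building a three-membered ring with an exocyclic imine should be costly, and it thought that the new amide would repay only part of this.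

Now the geometry. The calculation gives 1.97 Å for C4-C6 and 1.47 Å for C7-N5 and 2.11 Å for C6-C7 at the transition state. On the new bond to nitrogen: the forecast of 1.75 Å for C7-N5 came out 0.28 Å too long. On the bond to the formyl carbon: the forecast of 2.05 Å for C6-C7 came out 0.06 Å too short, which counts as a hit.

Lengths alone do not say how far each bond has changed, and for that a definition is needed: by bond order is meant the Wiberg bond order in the IAO basis, by charge the IAO charge, at B3LYP-D3(BJ)/def2-SVP on the data set's geometries. The calculation then finds that the bond order of C4-C6 at the transition state, 0.37, is smaller than that of C7-N5, 0.92. As shares of the whole change, C7-N5 has made 73% of its change in bond order at the transition state, and C4-C6 has made 39% of its change in bond order. The second question of the problem is thereby answered: C7-N5 is further along than C4-C6 at the transition state. For the bond between the amidine carbon and its nitrogen the calculation gives a C4-N5 bond order of 1.18 at the transition state.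

Next, how high is the climb? The calculation gives a 72.9 kcal/mol barrier in electronic energy at B3LYP-D3/TZVP in the gas phase (above the reactant as the data set optimised it on its own). On this point, the blind forecast of 48.0 kcal/mol for the barrier in electronic energy at B3LYP-D3/TZVP in the gas phase (above the reactant as the data set optimised it on its own) came out 24.9 kcal/mol too low. The product side is placed by a reaction energy of 24.2 kcal/mol in electronic energy at B3LYP-D3/TZVP in the gas phase (between the molecules of the two sides, each as the data set optimised it on its own). For the way back the calculation gives a reverse barrier of 48.7 kcal/mol in electronic energy at B3LYP-D3/TZVP in the gas phase (above the product as the data set optimised it on its own).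

In short: a barrier of 72.9 kcal/mol in electronic energy at B3LYP-D3/TZVP in the gas phase (above the reactant as the data set optimised it on its own); C7-N5 further along than C4-C6 at the transition state.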